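The forecaster reasoned from `CCC(=O)/[CH:5]=[CH:6]/COC/[CH:3]=[CH:1]/[CH:8]=[CH2:4]>>CCC(=O)[C@H:5]1[CH2:4][CH:8]=[CH:1][C@H:3]2COC[C@@H:6]21` that the terminal four-carbon unit C3, C1, C8, C4 would serve as the diene and that the double bond C5-C6, activated by the ketone, would serve as the dienophile. As drawn, from left to right, this step is an intramolecular Diels-Alder reaction. The ketone stands on C5, and a tether of a methylene, an ether oxygen and a methylene links C3 to C6. Two bonds form in the same step, C4-C5 and C3-C6. As drawn, C4-C8, C1-C3 and C5-C6 each drop to a single bond, and C8-C1 rises to a double bond. The product holds a six-membered carbocycle fused to a five-membered ring that contains the ether oxygen. The saddle point in question has a trans ring fusion, and its carbonyl group on C5 is s-cis, with the oxygen on the same side of its bond to C5 as the double bond C5-C6.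

The forecaster reasoned that the ketone would withdraw electron density and make C6, the beta carbon of the enone, the more electrophilic end of the double bond. The diene terminus C3 should then engage C6 more closely than C4 would engage C5. The forecaster argued that the short tether would pull C3 and C6 together, while the free termini C4 and C5 would trail. It expected a clear gap between the two forming distances, with C3-C6 the shorter one. For the barrier, the tether should remove much of the entropic cost. A trans ring fusion through a five-membered ring should impose some twist on the forming six-membered ring. The forecaster thought that folding the chain out of its extended lowest conformer would add a further cost. The forecaster judged that the s-cis enone would stay conjugated and add little. It pictured a transition state central in character, with both new bonds partly formed.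

The energies of the step come next, and here the level is B3LYP-D3(BJ)/def2-SVP in the gas phase, energies are told in electronic energy with zero-point energy and a barrier is measured from the reactant at its lowest located minimum, save where something else is named. The calculation gives a barrier that comes to 19.5 kcal/mol in electronic energy with zero-point energy above the reactant at its lowest located minimum at B3LYP-D3(BJ)/def2-SVP in the gas phase. The blind forecast of 23.0 kcal/mol for the barrier in electronic energy with zero-point energy above the reactant at its lowest located minimum at B3LYP-D3(BJ)/def2-SVP in the gas phase turned out 3.5 kcal/mol too high. The step as a whole comes out at a -24.6 kcal/mol reaction energy in electronic energy with zero-point energy between the reactant and the product, each at its lowest located minimum at B3LYP-D3(BJ)/def2-SVP in the gas phase.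

Now the geometry of the saddle point. The optimised structure has C3-C6 at 2.03 Å at the transition state. The forecast of 2.12 Å for C3-C6 turned out 0.09 Å too long, which counts as a hit. The other new bond appears as C4-C5 at 2.47 Å. The forecast of 2.50 Å for C4-C5 turned out 0.03 Å too long, which counts as a hit. The finished ring carries C3-C6 at 1.53 Å at the product end of the path and C4-C5 at 1.56 Å.

The look of the transition state rests on the electron distribution, and the charges are IAO charges and the bond orders are of Wiberg's kind, in the IAO basis. The two new bonds show C3-C6 with a bond order of 0.44 at the transition state and C4-C5 with a bond order of 0.28. Within the four-carbon unit the computed structure has C4-C8 with a bond order of 1.54, C8-C1 with a bond order of 1.39 and C1-C3 with a bond order of 1.40. On the ketone side stands C5-C6 with a bond order of 1.40. Along the path the bonds change in one stage. C3-C6 has made 46% of its change in bond order at the transition state, and C4-C5 has made 28% of its change in bond order. At the transition state, C3-C6 is further along than C4-C5, with a synchronicity of 0.77 at the transition state. The two forming bonds have made 37% of their change in bond order on average at the transition state. The blind forecast that the transition state would be central does not hold: the transition state is early.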